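`C[S@](=O)[CH2:2][CH2:5][O:3][C:8](C)=[O:1]`

Start with the ring: at the transition state the reacting atoms form a ring of six atoms, C2, H2, O1, C8, O3 and C5, and the reaction as drawn is `C[S@](=O)[CH2:2][CH2:5][O:3][C:8](C)=[O:1]>>C[C:8]([OH:1])=[O:3].C[S@](=O)[CH:2]=[CH2:5]`.

The starting material, `C[C:8](=[O:1])[O:3][CH2:5][CH2:2][S@](C)=O`, is an acetate ester on a two-carbon chain with a methyl sulfinyl group at the other end. C5 carries the ester oxygen O3, and C2 carries the sulfur, H2 and one other hydrogen. O3 links C5 to the acyl carbon C8, and C8 holds the carbonyl oxygen O1 by a double bond. The equation has no second reagent: the oxygen that takes the hydrogen belongs to the same molecule.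

Now push the arrows round the ring as you would on a scrap of paper. O1 takes H2 from C2, so the H2-O1 bond forms and H2-C2 breaks. The electron pair from H2-C2 goes into C2-C5, which rises to a double bond, and C5-O3 breaks in the same step. At the acyl carbon, O3-C8 rises to a double bond and C8-O1 drops to a single bond. The two oxygens of the acetate trade jobs: O1 ends up as the hydroxyl oxygen and O3 as the carbonyl oxygen. Go round the ring link by link and every one of its six links changes.

One molecule goes in and two come out. Acetic acid, `CC(=O)O`, leaves, and the chain remains as the vinyl sulfoxide `[CH2:5]=[CH:2][S@](C)=O`, with C2 and C5 as its alkene carbons. The sulfur stands outside the ring as a stereocentre, and its bonds stay as drawn.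

How high is the pass over this ring?

Each number in a solvent rests on single points at the gas-phase geometries, in electronic energy at B3LYP-D3(BJ)/def2-SVP, and is set against the gas phase; the barrier is counted from the minimum at the reactant end of the path; up to 0.5 kcal/mol counts as about the same.

Here the calculation gives a barrier of 45.1 kcal/mol in the gas phase.

For acetonitrile, the conductor-like model raises the barrier by 1.8 kcal/mol; SMD raises it by 1.8 kcal/mol.

For toluene, the conductor-like model raises the barrier by 0.9 kcal/mol; SMD raises it by 0.8 kcal/mol.

Of the two solvents in the conductor-like model, acetonitrile gives the higher barrier, by 0.9 kcal/mol.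

Charges are IAO charges.

The named atoms are the chain carbons C2 and C5, the transferred hydrogen H2, and the acyl carbon C8 with its oxygens O1 and O3, and at them H2-O1 forms, H2-C2 and C5-O3 break, C2-C5 and O3-C8 rise to double bonds, and C8-O1 drops to a single bond.

The named atoms bear 0.31 e more charge, whatever its sign, at the transition state than at the reactant end of the path.

Of every 100 steps computed alike whose named atoms bear over 0.10 e more charge, signs aside, at the transition state, acetonitrile in the conductor-like model lowers the barrier in 64, leaves it about the same in 20 and raises it in 16: this step is one of the 16 with the higher barrier; in SMD acetonitrile raises this step's barrier.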